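`CO[C@@:7]1(c2ccco2)[CH:4]=[CH:6][C:5]1=O`

On C7 of the reactant `CO[C@@:7]1(c2ccco2)[CH:4]=[CH:6][C:5]1=O` sit two groups: a methoxy group, joined through its oxygen, and a furan ring, joined through the ring carbon next to the furan oxygen. The molecule is a ketone with a four-membered ring, and all four ring atoms are carbon. Going round the ring from C7, the next atom is C4, which carries one hydrogen. C4 is double-bonded to C6, which also carries one hydrogen. C6 is joined to the carbonyl carbon C5, and C5 closes the ring back to C7. The carbonyl group therefore stands directly beside the carbon with the two substituents on one side and beside the alkene carbon C6 on the other. As drawn, C7 is a stereocentre: its four neighbours are the methoxy oxygen, the furan carbon, C4 and C5.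

In this step the ring opens as C5-C7 breaks. In the same step, C4-C7 rises to a double bond, C5-C6 rises to a double bond, and C6-C4 drops to a single bond. The product `CO/[C:7](c1ccco1)=[CH:4]/[CH:6]=[C:5]=O` is an isomer of the reactant: an open chain of four carbons running C7, C4, C6, C5. The methoxy group and the furan ring both stay on C7, which is now the end of the chain and part of a carbon-carbon double bond. C7 has three neighbours in the product and has ceased to be a stereocentre. C4 and C6 each keep their one hydrogen. The carbonyl oxygen stays on C5, which now stands at the other end of the chain as the central carbon of a ketene group, double-bonded to both C6 and oxygen. Inside the furan ring and the methoxy group, the drawing shows the same bonds on both sides.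

This reaction's class has a card, which rests on 59 reactions of our own computing; each is, as drawn, an electrocyclic ring opening of a cyclobutenone to a vinylketene, and has a path that joins its two ends; all of them are computed here along the path that forms the new stereogenic double bond in the (E) form, and have an aryl or hetaryl group as their varied group. At ωB97M-V/def2-TZVP//B3LYP-D3(BJ)/def2-SVP in the gas phase, all energies are electronic; a barrier counts from the minimum at the reactant end of the path. From 24.1 kcal/mol to 37.2 kcal/mol run the middle eight tenths of the card's barriers; the median of all is 29.2 kcal/mol. As an estimate for a member left out, the median of the others has a mean absolute error of 4.5 kcal/mol; for 20% of the members it lies within two kcal/mol. The card's estimate for this reaction, made without it, comes to 29.2 kcal/mol. Its calculated barrier is 25.6 kcal/mol. Among the card's barriers this one lies inside the span that holds eight of ten. The estimate is 3.6 kcal/mol too high; this miss is smaller than the card's mean error, 4.5 kcal/mol. At the saddle point, for C5-C7 eight of ten of the card's reactions have 2.11 Å to 2.17 Å, the card estimates 2.13 Å, and the calculation gives 2.15 Å. As judged by how far its bonds have changed, the saddle point is late.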